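The bonds to make and break can be read off `CC(C)OC[C:6]#[CH:3].C1CO[BH:9]O1>>CC(C)OC[C:6](=[CH2:3])[B:9]1OCCO1`: C6-B9 forms, C3-H9 forms, and B9-H9 breaks. As drawn, from left to right, this step is a hydroboration of an alkyne by a free monomeric borane, boron and hydrogen adding to one side over four centres. The alkyne, `[CH:3]#[C:6]COC(C)C`, is an ether with an isopropyl group on one side of the oxygen and a propargyl chain on the other: a methylene links that oxygen to C6, and C6 is triple-bonded to C3, the end carbon, which carries one hydrogen. The borane, `[BH:9]1OCCO1`, is a five-membered ring of boron, two oxygens and two methylene carbons; B9 stands between the two oxygens and bears H9 as its third substituent. In the product, `[CH2:3]=[C:6](COC(C)C)[B:9]1OCCO1`, the inner carbon C6 bears the boron ring and the chain's methylene and has a double bond to C3, and C3 has become a terminal methylene carrying the former H9 beside its original hydrogen. Counted from the separated molecules: electronic energies, gas phase, geometries from B3LYP-D3(BJ)/def2-SVP throughout. At B3LYP-D3(BJ)/def2-SVP this step's barrier is 29.5 kcal/mol, at B3LYP-D3(BJ)/def2-TZVP 35.5 kcal/mol: a move by +6.0 kcal/mol. In its class the 126 steps computed alike have a median move of +4.9 kcal/mol; the middle eight tenths reach from +3.5 kcal/mol to +6.2 kcal/mol: this step lies inside that span. For a next step computed alike expect the barrier at B3LYP-D3(BJ)/def2-TZVP within 1.4 kcal/mol of its barrier at B3LYP-D3(BJ)/def2-SVP plus the class's median: in eight of ten cases or more a counted step stayed within the allowance. Two distances for this step: 6.0 kcal/mol between its barriers at B3LYP-D3(BJ)/def2-SVP and at B3LYP-D3(BJ)/def2-TZVP as they stand, 1.1 kcal/mol once the median is added (34.4 kcal/mol): the latter is within the allowance. None of the 126 steps counted is this step.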